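A: We start at the reactant end of the path, with the structures: `F[B:2](F)[CH2:6]/[CH:5]=[CH:7]/Cc1ccccc1>>F[B:2](F)[C@H:7](Cc1ccccc1)[CH:5]=[CH2:6]`. On the left B2 carries two fluorines and is bonded to the methylene carbon C6. C5 and C7 share the double bond, and C7 carries the benzyl group. On the right B2 is bonded to C7, and C5 and C6 share the double bond. The step drawn here, read from left to right, is a 1,3-borotropic shift of an allylboron compound.

B: Then read the changes off the drawing for me.

A: B2-C7 forms and B2-C6 breaks. C6-C5 rises to a double bond and C5-C7 drops to a single bond.

B: C5 stays bonded to C6 and to C7 on both sides, and B2 is bonded to C5 on neither side. The phenyl ring is drawn alike on both sides.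

A: C7 is the atom to watch in the drawing. On the left it has C5, a hydrogen and the methylene carbon of the benzyl group as neighbours. On the right it has B2 as well, and it is drawn as a stereocentre with four different groups. C6 ends up as the terminal carbon of a vinyl group.

B: Name the conventions, then we follow the path.

A: By bond order is meant the Wiberg bond order in the IAO basis. Barriers are counted from the minimum at the reactant end of the path; unless something else is named they are given in electronic energy, in the gas phase, at B3LYP-D3(BJ)/def2-SVP.

B: Keep to B2 and its two carbons. Where do B2-C7 and B2-C6 stand on the climb, in length and bond order, and how high is the energy there?

A: In the calculation, at 50% of the stretch of the path in which the bonds change the electronic energy at B3LYP-D3(BJ)/def2-SVP in the gas phase is 28.1 kcal/mol above the minimum at the reactant end of the path, with B2-C7 at 1.99 Å (bond order 0.34), B2-C6 at 1.68 Å (0.74).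

B: Where does the transition state lie?

A: The transition state lies at 62% of the stretch of the path in which the bonds change. Judged by how far the bond changes have come at the transition state, 51% on average (under 40% early, over 60% late), the transition state is central; the per cent of the stretch says where it lies on the way, which is another measure. Along the path the bonds change in one stage.

B: How high is it?

A: The calculation gives a barrier in electronic energy above the minimum at the reactant end of the path at B3LYP-D3(BJ)/def2-SVP in the gas phase that comes to 32.2 kcal/mol. Beside it stands a barrier in electronic energy above the minimum at the reactant end of the path at ωB97M-V/def2-TZVP//B3LYP-D3(BJ)/def2-SVP in the gas phase that comes to 31.7 kcal/mol.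

B: Now B2-C7 and B2-C6 on the other side of the transition state: what are their lengths and bond orders?

A: Computed on that side, at 74% of the stretch of the path in which the bonds change the electronic energy at B3LYP-D3(BJ)/def2-SVP in the gas phase is 27.6 kcal/mol above the minimum at the reactant end of the path, with B2-C7 at 1.66 Å (bond order 0.74), B2-C6 at 2.04 Å (0.32). At 74% of that stretch the path is not yet at its end: the energy there lies 24.8 kcal/mol above the minimum at the product end of the path. The computed step has a reaction energy of 2.8 kcal/mol in electronic energy between the minima at the two ends of the path at B3LYP-D3(BJ)/def2-SVP in the gas phase.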